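Student: From one reactant, `C[N:2]([CH3:4])[O:5][CH2:8]O`, the data set holds two channels; which bonds change in each, and how high is each saddle point?

Read the structure as drawn. N2 carries two methyl groups and O5. O5 is bonded to C8, a methylene carbon that also bears a hydroxyl group. C4 is one of the methyl carbons on N2, and H4 is one of its hydrogens; H8 is one of the hydrogens on C8.

Here is the fork. Channel 2 is `C[N:2]([O:5][CH2:8]O)[CH3:4]>>O[CH:8]=[O:5].C[N:2]=[CH2:4].[H][H]`. Between reactant and products N2-O5 breaks, C4-H4 breaks and C8-H8 breaks, while H8-H4 forms. In the drawn products C4-N2 rises to a double bond, and C8-O5 rises to a double bond. The reacting atoms form a ring of six atoms, and three molecules stand on the product side. Channel 1 is `C[N:2](C)[O:5][CH2:8]O>>C[N+:2](C)([O-:5])[CH2:8]O`. Here C8-O5 breaks and C8-N2 forms, in a ring of three atoms, and the single product is drawn with a positive formal charge on N2 and a negative one on O5.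

What would one expect from the structures alone? The forecaster reasoned that the shift of channel 1 would be a reorganisation at a single carbon with little geometric demand. It thought that the hydroxyl group on C8 would let the migrating carbon carry some positive charge without great cost. The forecaster argued that channel 2 would ask for many bond changes at once, two carbon-hydrogen bonds among them, and, mistakenly, that the new bond between the hydrogens would give back little, when that bond is in fact a strong one. The forecaster expected that channel 1 would have the lower barrier by a wide margin.

Now the saddle points, one picture each. A word on terms: by bond order is meant the Wiberg bond order in the IAO basis, by charge the IAO charge, at B3LYP-D3(BJ)/def2-SVP on the data set's geometries. In channel 2 the weak link of the drawing is N2-O5, and N2-O5 has made 64% of its change in bond order at the transition state of channel 2. For the two bonds to hydrogen, C4-H4 has made 42% of its change in bond order, and C8-H8 has made 44% of its change in bond order. For the new bond, H8-H4 has made 29% of its change in bond order. Set against the nitrogen-oxygen bond: at the transition state of channel 2, H8-H4 is less advanced than N2-O5, and at the transition state of channel 2, N2-O5 is further along than C4-H4. The calculation also gives a charge of -0.44 e on O5 at the transition state of channel 2 and a charge of 0.26 e on C8.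

In channel 1 only two bonds are in play: C8-O5 has made 67% of its change in bond order at the transition state of channel 1, and C8-N2 has made 47% of its change in bond order. The calculation gives a charge of -0.61 e on O5 and a charge of 0.15 e on C8. On where the saddle points stand between the two sides: the transition state is central in both channels.

Now the energies, and the convention for them: barriers are counted from the reactant as the data set optimised it on its own; unless something else is named they are given in electronic energy, in the gas phase, at B3LYP-D3/TZVP. The energies are the RGD1 data set's own, at B3LYP-D3/TZVP; the set assigned each saddle point to its reaction with a trained classifier and reports no path followed from any of them at a DFT level; bond orders and charges are ours, at B3LYP-D3(BJ)/def2-SVP on the data set's geometries. On which barrier lies where: the blind forecast that channel 1 would have the lower barrier does not hold: the barrier in electronic energy at B3LYP-D3/TZVP in the gas phase (above the reactant as the data set optimised it on its own) on channel 2, 49.3 kcal/mol, is lower than that on channel 1, 66.2 kcal/mol. For the gap the calculation gives that the barrier in electronic energy at B3LYP-D3/TZVP in the gas phase (above the reactant as the data set optimised it on its own) of channel 2 lies 16.9 kcal/mol below that of channel 1. On the size of that gap: the blind forecast of 15.0 kcal/mol for the gap by which channel 1 would lie below the other, both barriers taken in electronic energy at B3LYP-D3/TZVP in the gas phase (above the reactant as the data set optimised it on its own), came out 31.9 kcal/mol too large. For the two product sides, the reaction energy in electronic energy at B3LYP-D3/TZVP in the gas phase (between the molecules of the two sides, each as the data set optimised it on its own) on channel 2, -2.5 kcal/mol, is lower than that on channel 1, 10.7 kcal/mol. The verdict of the calculation on the fork: channel 2 is favoured over channel 1, of the channels that the data set holds from this reactant.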